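The structures come first: `[c:5]1([O:6][CH2:4][CH:7]=[CH2:11])[cH:3][c:2]([cH:1]c2c1OC(C)(C=C2)C)C(OC)=O>>O(C([C:2]1=[CH:1]C2C=CC(C)(OC=2[C:5]([C@H:3]1[CH2:11][CH:7]=[CH2:4])=[O:6])C)=O)C`. The forecaster thought of one concerted shift of the allyl group from oxygen to a ring carbon. As drawn, the reactant carries the allyl group on O6 through C4, and O6 sits on the ring carbon C5. The double bond of the allyl group lies between C7 and C11. C3, next to C5, bears a hydrogen, and C2 bears the ester group. The carbon on the other side of C5 bears the oxygen of the fused ring, and that oxygen is joined to a carbon with two methyl groups. In the product C4-O6 is broken and the new bond C11-C3 has formed. C7-C4 turns into a double bond and C11-C7 turns into a single bond. O6 has become a carbonyl oxygen on C5, C2-C1 turns into a double bond, and C3 keeps its hydrogen as a saturated ring carbon. The ring that holds C1, C2, C3 and C5 is no longer a benzene ring. The change drawn is a Claisen shift of an allyl aryl ether.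

The forecaster reasoned that the loss of the benzene ring would set the barrier. It thought that the ester group on C2 should conjugate with the developing C1-C2 double bond and might lower the barrier slightly. The forecaster thought that the oxygen of the fused pyran ring should have a small effect. The forecaster concluded that these groups should shift the barrier only a little from that of the parent aryl allyl ether. The forecaster assumed that bond breaking should outpace bond formation in this step. It reasoned that disrupting the ring should leave the transition state loose overall. The forecaster expected C4-O6 to be stretched there and C11-C3 to be long.

Behind both energies and geometries stands OrbMol v2 (a neural network potential). For the energies below, gas-phase electronic energy is meant, measured from the reactant-side minimum, save where noted. This step has a barrier of 36.8 kcal/mol. The blind guess of 36.0 kcal/mol for the barrier lay 0.8 kcal/mol too low. The calculation also finds an 8.8 kcal/mol reaction energy, between the two end minima. The path started from one starting conformer.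

Turning to the bonds, bond orders are of Wiberg's kind, by GFN2-xTB. In the allyl fragment the optimised structure shows C7-C4 with a bond order of 1.46 at the transition state and C11-C7 with a bond order of 1.45. Around the ring it has C5-C3 with a bond order of 1.21, C3-C2 with a bond order of 1.20 and C2-C1 with a bond order of 1.52. The carbonyl carbon and its oxygen appear with O6-C5 with a bond order of 1.42. The bond that forms and the bond that breaks carry C11-C3 with a bond order of 0.38 and C4-O6 with a bond order of 0.36.

Now the lengths of those two bonds. For the carbon-oxygen bond the computation shows a C4-O6 distance of 1.44 Å at the reactant end of the path and a C4-O6 distance of 2.01 Å in the transition state. The guess of 2.10 Å for C4-O6 turned out 0.09 Å too long. For the carbon-carbon bond the computed structures show C11-C3 of length 1.56 Å in the path's last minimum and a C11-C3 distance of 2.11 Å at the saddle point. The forecast of 2.35 Å for C11-C3 was 0.24 Å too long. The potential imitates ωB97M-V with def2-TZVPD. To agree with DFT on like steps, the energy of the saddle point was lowered by three tenths of a kcal/mol.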